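`CC(C)(C)/[CH:3]=[CH:5]/[CH2:7][SiH:1](C)C>>CC(C)(C)[C@H:3]([SiH:1](C)C)[CH:5]=[CH2:7]`

`C[SiH:1](C)[CH2:7]/[CH:5]=[CH:3]/c1ccc(Cl)cc1>>C[SiH:1](C)[C@@H:3](c1ccc(Cl)cc1)[CH:5]=[CH2:7]`

Read from left to right, both reactions drawn here are of one class: each is a 1,3-silyl shift of an allylsilane.

The single change between the two structures is the group on C3: a tert-butyl group in the tert-butyl member, a 4-chlorophenyl group in the 4-chlorophenyl member. The rest of the two reactants is identical as drawn. Each reactant is an allylsilane: the silicon atom Si1 carries one hydrogen and two methyl groups and is bonded to the methylene carbon C7; C7 is bonded to C5, and C5 is joined to C3 by a carbon-carbon double bond. In both reactions Si1-C3 forms and Si1-C7 breaks. In the same step C5-C3 drops to a single bond and C7-C5 rises to a double bond. The varied group stands directly on C3, an atom that gains a bond to silicon. In the tert-butyl group, the atom bonded to C3 is a quaternary carbon bearing three methyl groups; in the 4-chlorophenyl group, it is a carbon of the benzene ring, with chlorine para to it. Each product is a silane with a terminal vinyl group made up of C5 and C7. C3 then carries hydrogen, Si1, C5 and the varied group, and it is a stereocentre, drawn with one configuration in each product.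

The barriers are given in electronic energy, in the gas phase; a barrier means, for both members, the height above the reactant at its lowest located minimum; both levels use one set of geometries, optimised at B3LYP-D3(BJ)/def2-SVP; no lower barrier is named where the two lie within 1.0 kcal/mol. At M06-2X/def2-TZVP the barrier is 49.0 kcal/mol for the tert-butyl member and 46.2 kcal/mol for the 4-chlorophenyl member; between the two lies a gap of 2.8 kcal/mol, the 4-chlorophenyl member being the lower. For the tert-butyl member the barrier at ωB97M-V/def2-TZVP is 49.9 kcal/mol, for the 4-chlorophenyl member it is 47.8 kcal/mol, a gap of 2.1 kcal/mol with the 4-chlorophenyl member as the lower. The tert-butyl member's barrier moves by +0.9 kcal/mol from M06-2X/def2-TZVP to ωB97M-V/def2-TZVP, the 4-chlorophenyl member's by +1.6 kcal/mol; the 4-chlorophenyl member's barrier less the tert-butyl member's makes a gap of -2.8 kcal/mol before the change and of -2.1 kcal/mol after, a move of 0.7 kcal/mol. Across 245 counted pairs of 186 reactions in this class, the sizes of the moves have these medians: 1.4 kcal/mol for a barrier, 0.2 kcal/mol for a gap; for eight of ten gaps the move is 0.6 kcal/mol or less; 153 of the pairs have a gap that is called at M06-2X/def2-TZVP: at ωB97M-V/def2-TZVP the order is kept in 140 of these, turned round in none and too close to call in 13; this pair is one of those counted. Turning to a further pair of the class, the gap at ωB97M-V/def2-TZVP is usually found within 0.6 kcal/mol of the gap at M06-2X/def2-TZVP; a single barrier is another matter: its median move, 1.4 kcal/mol, is at least twice the gap's, 0.2 kcal/mol; what is counted is what the change of level does to a pair's gap, not the error of either level. This pair's own move of the gap, 0.7 kcal/mol, lies beyond the 0.6 kcal/mol that covers eight cases of ten; and the order stands: the lower barrier is the 4-chlorophenyl member's at M06-2X/def2-TZVP and at ωB97M-V/def2-TZVP.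

How often such an estimate holds was counted on some computed cases of the class; for further cases it may hold less often.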